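Which groups sit on the reacting atoms of `C[CH:4](CN)[C:7]#[N:3]>>C[CH:4](CN)[N+:3]#[C-:7]`? C4 is a saturated carbon with four single bonds. It bears a methyl group, an aminomethyl group and one hydrogen, and its fourth bond runs to C7, the carbon of a cyano group. N3 is the terminal nitrogen of that cyano group, bound to C7 alone, by a triple bond.

The steps of one class all share one pattern of changing bonds between the same elements; in this step a carbon-nitrogen bond forms and a carbon-carbon bond breaks; the members are steps that start from one molecule, taken from two public data sets and computed anew. Of a structure only the changing bonds, and which of them have an atom in common, decide on membership; 10 non-hydrogen atoms is the largest member's size.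

What is the reactant? `C[CH:4]([C:7]#[N:3])CN` is a nitrile and a primary amine in one molecule, with the cyano group and the aminomethyl group on the same carbon, C4. The amine nitrogen stands on the methylene carbon of the aminomethyl group. No atom in this structure carries a formal charge.

Which bonds change, and between which atoms? C4-C7 breaks. C4-N3 forms. Both of these bonds run from C4, and their other atoms, C7 and N3, are the two ends of one group.

What is new in the product? In `[C-:7]#[N+:3][CH:4](C)CN` C4 bears N3 in place of C7. N3 is now bound to C4 and to C7 and carries a formal positive charge. C7 is the terminal atom of an isocyano group, with a formal negative charge and a triple bond to N3 as its only bond. The two formal charges cancel, and the molecule as a whole is neutral.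

In this class one molecule passes through the saddle point; its barriers here are measured from the minimum at the reactant end of the path, at B3LYP-D3(BJ)/def2-SVP, gas phase, on that level's own geometries and harmonic frequencies. Vibrations keep half a quantum each even at absolute zero: the zero-point energy; its change on the way to the saddle point goes into the barrier. This step's barrier is 62.1 kcal/mol in electronic energy and 60.1 kcal/mol with zero-point energy: a correction of -2.0 kcal/mol. Over 250 counted steps of the class: a median correction of -2.1 kcal/mol, -3.1 kcal/mol to -1.7 kcal/mol for four in five; this step's correction lies inside that range. With 2.1 kcal/mol taken off, the electronic barrier met the barrier with zero-point energy within 1.0 kcal/mol in at least four of five counted steps; the same serves for a further step of the class. Tried on this step: 62.1 kcal/mol with 2.1 kcal/mol taken off comes to 60.0 kcal/mol; the calculation gives 60.1 kcal/mol: 0.1 kcal/mol off, inside the margin.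

How often such an estimate holds was counted on some computed cases of the class; for further cases it may hold less often.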